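Let us begin with the bonds that have to be made, and look for them in this reaction: `COC[N:8]=[N+:4]=[N-:3].C[C:5]#[C:7]c1ccco1>>COC[n:8]1[n:4][n:3][c:7](-c2ccco2)[c:5]1C`. Two bonds form, N8-C5 and N3-C7. Which bonds break? None, as drawn: every pair of atoms joined in the reactants stays joined in the product. You can trace the new ring yourself. Walk from N8 to N4 to N3, cross the new bond to C7, go on to C5, cross the other new bond back to N8, and you have counted a ring of five atoms.

That ring appears in all four members of this series, and each member uses the same alkyne, `C[C:5]#[C:7]c1ccco1`, whose C5 bears a methyl group and whose C7 bears a furan ring. So what differs? Only the group on N8, and N8 is itself one of the atoms that takes up a new bond. The variation therefore sits directly on a reacting atom.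

Now read the four azides. In the methoxymethyl member, `COC[N:8]=[N+:4]=[N-:3]`, a methylene carbon stands on N8 and carries an oxygen, and that oxygen carries a methyl group. In the allyl member, `C=CC[N:8]=[N+:4]=[N-:3]`, a methylene carbon stands on N8 and the next carbon begins a double bond. In the ethyl member, `CC[N:8]=[N+:4]=[N-:3]`, the methylene carbon on N8 carries a methyl group. In the vinyl member, `C=C[N:8]=[N+:4]=[N-:3]`, the carbon on N8 is itself doubly bonded to a second carbon. You can group them in two ways, then. Three members have a methylene carbon on N8, and the vinyl member has a doubly bonded carbon there. Or you can sort by what the group contains: the allyl and vinyl members hold a carbon-carbon double bond, the methoxymethyl member holds an oxygen, and the ethyl member holds neither.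

How high is the climb for each of them? Before any energy, here is the convention: the level is ωB97M-V/def2-TZVP//B3LYP-D3(BJ)/def2-SVP in the gas phase, the energies are given in electronic energy and a barrier is counted from the separated molecules, unless something else is named. In the calculation, in rising order of the barrier in electronic energy above the separated molecules at ωB97M-V/def2-TZVP//B3LYP-D3(BJ)/def2-SVP in the gas phase: the allyl member, 18.7 kcal/mol, and the methoxymethyl member, 19.1 kcal/mol, about the same; the vinyl member, 20.4 kcal/mol, and the ethyl member, 21.0 kcal/mol, about the same. Across the series you have a range of 2.3 kcal/mol between the lowest and the highest value of the barrier in electronic energy above the separated molecules at ωB97M-V/def2-TZVP//B3LYP-D3(BJ)/def2-SVP in the gas phase in the series.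

What changes from member to member along with those barriers? Take one quantity at a time, and start with the reaction energy. As computed, in rising order of the reaction energy in electronic energy between the separate, relaxed molecules of the two sides at ωB97M-V/def2-TZVP//B3LYP-D3(BJ)/def2-SVP in the gas phase: the allyl member, -75.9 kcal/mol, and the ethyl member, -75.7 kcal/mol, and the methoxymethyl member, -75.3 kcal/mol, about the same; the vinyl member, -72.0 kcal/mol.

Next comes the transition state itself, and for that you need one more convention: the bond orders are of Wiberg's kind, in the IAO basis and the charges are IAO charges, at B3LYP-D3(BJ)/def2-SVP. How far has the reaction come at that point? The transition state is early in all four members. The two forming bonds have made 21% of their change in bond order on average at the transition state of the methoxymethyl member, and the two forming bonds have made 21% of their change in bond order on average at the transition state of the allyl member. For the other pair, the two forming bonds have made 21% of their change in bond order on average at the transition state of the vinyl member, and the two forming bonds have made 21% of their change in bond order on average at the transition state of the ethyl member.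

Which of the two new bonds has come further? At the transition state of the methoxymethyl member, N3-C7 and N8-C5 are about equally far along, and N3-C7 and N8-C5 are about equally far along at the transition state of the allyl member. For the other pair, at the transition state of the vinyl member, N3-C7 and N8-C5 are about equally far along, and at the transition state of the ethyl member, N8-C5 and N3-C7 are about equally far along.

How evenly do the two bonds share the work? Here you find a synchronicity of 0.99 at the transition state of the methoxymethyl member and a synchronicity of 1.00 at the transition state of the allyl member. Beside them stand a synchronicity of 0.94 at the transition state of the vinyl member and a synchronicity of 0.97 at the transition state of the ethyl member.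

What about the length of one of the forming bonds? The optimised structures have N3-C7 measuring 2.21 Å at the transition state of the methoxymethyl member and N3-C7 measuring 2.23 Å at the transition state of the allyl member. The other pair has N3-C7 measuring 2.19 Å at the transition state of the vinyl member and N3-C7 measuring 2.24 Å at the transition state of the ethyl member.

One quantity is left, and it belongs to the atom that carries the varied group. Does the charge on N8 at the transition state go along with the barrier here? In rising order of the charge on N8 at the transition state: the methoxymethyl member, -0.24 e; the allyl member, -0.21 e, and the ethyl member, -0.21 e, about the same; the vinyl member, -0.18 e. Among the four members, in every pair that differs in both, the lower barrier in electronic energy above the separated molecules at ωB97M-V/def2-TZVP//B3LYP-D3(BJ)/def2-SVP in the gas phase goes with the more negative charge on N8 at the transition state; in one further pair the barrier differs though that charge does not.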